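`CO[c:8]1[cH:6][cH:4]o[cH:3]1.[CH2:1]=[O:5]>>CO[C:8]1=[CH:6][C@@H:4]2O[C@H:3]1[O:5][CH2:1]2` Which of the two new bonds has come furthest at the transition state: the one from the methylene carbon of the aldehyde to the ring carbon beside the ring oxygen on the unsubstituted side, or the one from the carbonyl oxygen to the ring carbon between the ring oxygen and the methoxy-bearing carbon? As drawn, a furan with a methoxy group adds a carbonyl compound across the two carbons flanking its ring oxygen; C4-C1 forms and C3-O5 forms, which gives an oxygen-bridged bicycle. In the names used below, partner A is `CO[c:8]1[cH:6][cH:4]o[cH:3]1`, which bears C3, C4, C6 and C8, and partner B is `[CH2:1]=[O:5]`, which bears C1 and O5. In the calculation the reactant end of the path is one complex in which the two partners lie side by side.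

The Wiberg bond orders (IAO basis, at B3LYP-D3(BJ)/def2-SVP) of the bonds that change, each at the reactant end of the path, at the transition state and at the product end: C4-C1 0.02, 0.61, 0.96; C3-O5 0.01, 0.35, 0.91; C6-C8 1.21, 1.51, 1.75; C4-C6 1.61, 1.20, 1.00; C8-C3 1.54, 1.20, 0.94; C1-O5 1.97, 1.37, 0.96. For the two bonds that join the furan carbons to the carbonyl group, among the bonds that form or break the one furthest along at the transition state is C4-C1, which forms, at 63% of its change in bond order; the one least far along is C3-O5, which forms, at 38%. The furan ring gives up its drawn pattern of double bonds and the carbonyl group its double bond, and to reach its shape at the transition state partner A needs 28.3 kcal/mol of electronic energy and partner B 17.3 kcal/mol at B3LYP-D3(BJ)/def2-SVP in the gas phase: the larger part of the distortion is partner A's.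

The IAO charges on the labelled atoms, at B3LYP-D3(BJ)/def2-SVP, in e, again at the reactant end of the path, the transition state and the product end: C4 0.01, 0.04, 0.07; C6 -0.23, -0.20, -0.25; C8 0.15, 0.18, 0.17; C3 -0.06, 0.12, 0.24; C1 0.14, 0.00, -0.06; O5 -0.35, -0.49, -0.41. C1 is the methylene carbon of the carbonyl group and O5 is the oxygen bonded to it; on the way to the transition state C1 and O5 have become more negative by 0.14 e and 0.14 e: the two largest such shifts among the labelled atoms. C3 is the ring carbon that lies between the ring oxygen and the methoxy-bearing C8, and the largest shift toward positive charge among the labelled atoms on the way to the transition state is C3's: 0.18 e. Added up over the changing bonds that end at one atom, the Wiberg orders at the reactant end of the path, at the transition state and at the product end come to: C1 (C4-C1 and C1-O5): 1.99, 1.98, 1.92, the same within 0.10 at all three; O5 (C3-O5 and C1-O5): 1.98, 1.72, 1.87, lowest at the transition state; C3 (C3-O5 and C8-C3): 1.55, 1.55, 1.85, at the transition state neither lowest nor highest by as much as 0.10. For the addition across the furan carbons the computed path shows a barrier of 21.4 kcal/mol in electronic energy above the separated molecules at ωB97M-V/def2-TZVP//B3LYP-D3(BJ)/def2-SVP in the gas phase.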